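Question: how does the step `O=c1o[cH:5][cH:2][cH:4][cH:3]1.CCOC(=O)/[CH:8]=[CH:6]/C>>CCOC(=O)[C@@H:8]1[C@H:3]2C(=O)O[C@H:5]([CH:2]=[CH:4]2)[C@H:6]1C` run from one end of its path to the other, and how high is its barrier?

In the ring of the first partner, C5 is bonded to the ring oxygen and C3 is bonded to the ring carbonyl carbon. In the second partner, C8 carries the ester group and C6 carries a methyl group. C3-C8 and C5-C6 are the new bonds. C8-C6, C3-C4 and C2-C5 each drop to a single bond, and C4-C2 rises to a double bond.

The step drawn here, read from left to right, is a Diels-Alder reaction of a 2-pyrone with an alkene.

The forecaster reasoned that the pyrone ring would give up some delocalized stabilization as C5 and C3 pyramidalized. The forecaster judged that the ester group lowered the empty orbital of the alkene and that the methyl group on C6 raised it again. It concluded that the barrier would stand clearly above that of a reactive diene with an unsubstituted acrylate. The forecaster mistook C5 beside the ring oxygen for the electron-rich end of the diene, which in this pyrone is C3, and reasoned that C6 was the electron-poor end of the alkene. It expected this supposed polarization to outweigh the resistance of the methyl group on C6, so C5-C6 should advance ahead of C3-C8. The forecaster thought that bond making would be moderately advanced at the transition state. That transition state should then be central, and the path should pass through it in a single stage without an intermediate.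

Now to the calculation: the level is B3LYP-D3(BJ)/def2-SVP in the gas phase and the energies are given in electronic energy, unless something else is named; a barrier is counted from the complex of the two partners. In what comes, bond orders are Wiberg bond orders in the IAO basis.

The atoms to watch are C3 and C8, C5 and C6: at 3% of the stretch of the path in which the bonds change the electronic energy at B3LYP-D3(BJ)/def2-SVP in the gas phase is 9.7 kcal/mol above the complex of the two partners, with C3-C8 at 2.72 Å (bond order 0.05), C5-C6 at 2.58 Å (0.07).

Where does the transition state lie? The transition state comes at 46% of the stretch of the path in which the bonds change. The blind forecast that the transition state would be central holds: judged by how far the bond changes have come at the transition state, 41% on average (under 40% early, over 60% late), the transition state is central; the per cent of the stretch says where it lies on the way, which is another measure. The blind forecast that the path would run in one stage holds: the path has a single stage. On the sequence of the two new bonds, the forecast that C5-C6 would change before C3-C8 along the path has the numbers leaning its way: they put C5-C6 ahead, though not by enough on every measure for a firm call.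

How high is the barrier? The calculation arrives at a barrier in electronic energy above the complex of the two partners at ωB97M-V/def2-TZVP//B3LYP-D3(BJ)/def2-SVP in the gas phase that comes to 25.2 kcal/mol. Beside it stands a barrier in electronic energy above the complex of the two partners at B3LYP-D3(BJ)/def2-SVP in the gas phase that comes to 23.0 kcal/mol. The blind forecast of 27.0 kcal/mol for the barrier in electronic energy above the complex of the two partners at B3LYP-D3(BJ)/def2-SVP in the gas phase came out 4.0 kcal/mol too high.

The same four atoms come back now: at 50% of the stretch of the path in which the bonds change the electronic energy at B3LYP-D3(BJ)/def2-SVP in the gas phase is 22.6 kcal/mol above the complex of the two partners, with C3-C8 at 2.28 Å (bond order 0.37), C5-C6 at 2.01 Å (0.53).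

The point at 50% of that stretch is not the path's end: its energy stands 37.0 kcal/mol above the minimum at the product end of the path. The step as a whole has a reaction energy in electronic energy between the minima at the two ends of the path at B3LYP-D3(BJ)/def2-SVP in the gas phase that comes to -14.4 kcal/mol. On the same geometries the more reliable ωB97M-V/def2-TZVP gives this step a reaction energy of -21.7 kcal/mol.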